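The question is this: in the step `C[C:2]1(C)[CH:1]=[C:8](c2cccc(F)c2)[CH:5]=[CH:4][S:9]1>>C[C:2](C)=[CH:1]/[C:8](c1cccc(F)c1)=[CH:5]\[CH:4]=[S:9]`, how high is the barrier, how long is S9-C2 at the transition state, and where on the path does that transition state stand?

At first sight the forecaster judged the sulfur-carbon bond to be long and fairly weak, and it expected that bond to stretch easily. The drawing of the reactant shows a ring of six atoms: S9, C2, C1, C8, C5 and C4. S9 is bonded to C2 and to C4. C2 is the saturated ring carbon and carries two methyl groups. C1, C5 and C4 each carry one hydrogen. C8 carries a phenyl ring with a fluorine at its meta position. The ring holds two double bonds as drawn, C1-C8 and C5-C4.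

As drawn, from left to right, this step is a six-electron ring opening of a 2H-thiopyran, in which the bond from sulfur to the saturated ring carbon breaks, to an open-chain thiocarbonyl compound with a cis middle double bond.

Read from the two drawings, S9-C2 breaks, C2-C1 rises to a double bond, C1-C8 drops to a single bond, C8-C5 rises to a double bond, C5-C4 drops to a single bond and S9-C4 rises to a double bond. The methyl groups and the fluorophenyl ring are drawn alike on both sides.

The forecaster reasoned that the thiocarbonyl end of the product would be a poor, high-energy group compared with a carbon-sulfur single bond in a stable ring. It thought the trisubstituted alkene at C2 would be a stabilising feature, but it still expected the open form to lie above the closed form. The forecaster concluded that the step should be clearly uphill. The forecaster expected a barrier above those of ring openings that run downhill. The soft bond and the two methyl groups on C2 should help the opening. The forecaster pictured a transition state that would resemble the product, with the ring torn apart and S9-C2 stretched past a normal single bond.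

Now the calculation, starting with the bond that breaks. The optimised structures have S9-C2 measuring 1.86 Å at the reactant end of the path and S9-C2 measuring 2.62 Å at the transition state. The forecast of 2.35 Å for S9-C2 came out 0.27 Å too short.

The next matter is how the electrons are shared out along the path. By bond order is meant the Wiberg bond order in the IAO basis, by charge the IAO charge, at B3LYP-D3(BJ)/def2-SVP. The atoms of the breaking bond carry charge, with 0.17 e on S9 at the reactant end of the path going over to -0.07 e on S9 at the transition state. Its partner in the bond has -0.01 e on C2 at the reactant end of the path and 0.13 e on C2 at the transition state.

The saddle point has S9-C2 with a bond order of 0.28, and S9-C2 has made 73% of its change in bond order. Next come S9-C4 with a bond order of 1.54, C2-C1 with a bond order of 1.47 and C8-C5 with a bond order of 1.37. Then come C1-C8 with a bond order of 1.31 and C5-C4 with a bond order of 1.39. As for the place of the saddle point on the path, the blind forecast that the transition state would be late holds: this is a late transition state.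

The energies remain. What follows is electronic energy with zero-point energy at ωB97M-V/def2-TZVP on geometries from B3LYP-D3(BJ)/def2-SVP in the gas phase wherever nothing else is named, with each barrier counted from the minimum at the reactant end of the path. Between the two ends of the path the calculation places a 21.8 kcal/mol reaction energy in electronic energy with zero-point energy between the minima at the two ends of the path at ωB97M-V/def2-TZVP//B3LYP-D3(BJ)/def2-SVP in the gas phase. The path runs in one stage. Going from the gas phase to the SMD (solvation model based on density) continuum model of toluene at B3LYP-D3(BJ)/def2-SVP, in electronic energy, moves the barrier, counted from the reactant at its lowest located minimum, by 0.3 kcal/mol, which counts as about the same. Going from the gas phase to the SMD (solvation model based on density) continuum model of acetonitrile at B3LYP-D3(BJ)/def2-SVP, in electronic energy, moves the barrier, counted from the reactant at its lowest located minimum, by 0.4 kcal/mol, which counts as about the same.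

That leaves the height of the climb itself: on the geometries optimised at B3LYP-D3(BJ)/def2-SVP, the saddle point's and those of the minima on both sides, the barrier in electronic energy with zero-point energy above the minimum at the reactant end of the path in the gas phase comes to 20.1 kcal/mol at B3LYP-D3(BJ)/def2-SVP, 26.2 kcal/mol at M06-2X/6-311+G(d,p), 26.3 kcal/mol at M06-2X/6-31G(d), 24.1 kcal/mol at PBE0-D3(BJ)/def2-SVP and 28.6 kcal/mol at ωB97M-V/def2-TZVP. The blind forecast of 27.0 kcal/mol for the barrier in electronic energy with zero-point energy above the minimum at the reactant end of the path at ωB97M-V/def2-TZVP//B3LYP-D3(BJ)/def2-SVP in the gas phase came out 1.6 kcal/mol too low, which counts as a hit.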